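`N#CC[N:5]=[N+:7]=[N-:3].CS(=O)(=O)/[CH:9]=[CH:6]/C`

Let us take stock of the bonds that this reaction has to deal with. N5-C9 forms, and N3-C6 forms. That is all the making there is, and as drawn no bond breaks outright. Now look at who brings what. The azide is `N#CC[N:5]=[N+:7]=[N-:3]`: three nitrogens in a row, N5, N7 and N3, with a cyanomethyl group on N5, a formal positive charge on N7 and a formal negative charge on N3. Its partner is the alkene `CS(=O)(=O)/[CH:9]=[CH:6]/C`: C9 carries the methylsulfonyl group, C6 carries a methyl group.

What comes out? The product is `CS(=O)(=O)[C@H:9]1[N:5](CC#N)[N:7]=[N:3][C@@H:6]1C`. Trace its ring with your finger: C9, N5, N7, N3, C6 and back to C9. In the drawing, C9-C6 drops to a single bond, and N5-N7 drops to a single bond as well. The formal charges on N7 and N3 are gone in the product. The substituted nitrogen N5 ends up next to the sulfonyl-bearing carbon C9, and the terminal nitrogen N3 next to the methyl-bearing carbon C6. At the transition state the reacting atoms form a ring of five atoms, the same five you have just traced.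

So which questions do you carry onto the path? How high is the climb? Where on the path does the transition state lie? Do the bonds change in a single sweep, or does the path pause somewhere on the way?

Two conventions are needed, and then you can walk. On the bookkeeping of bonds, bond orders are Wiberg bond orders in the IAO basis and charges are IAO charges. On the energies, unless something else is named, an energy here is an electronic energy at B3LYP-D3(BJ)/def2-SVP in the gas phase, and a barrier is counted from the complex of the two partners.

Start at the reactant end and look at the two gaps between the partners, nitrogen to carbon on either side. In the calculation, at 4% of the stretch of the path in which the bonds change the electronic energy at B3LYP-D3(BJ)/def2-SVP in the gas phase is 9.9 kcal/mol above the complex of the two partners, with N5-C9 at 2.50 Å (bond order 0.06), N3-C6 at 2.56 Å (0.06).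

Where is the top? The computed path says that the transition state lies at 50% of the stretch of the path in which the bonds change. And how does that look if you go by the bonds themselves? Here judged by how far the bond changes have come, the transition state is central.

Now for the sweep or the pause. The answer is that along the path the bonds change in one stage. You can pin each new bond to its own mark on the path. On the sulfonyl side, N5-C9 is half changed at 61% of the stretch of the path in which the bonds change. On the methyl side, N3-C6 is half changed at 54% of that stretch.

Walk on past the top and look at the same two contacts again, lengths and bond orders alike. On the product side of the summit, at 73% of the stretch of the path in which the bonds change the electronic energy at B3LYP-D3(BJ)/def2-SVP in the gas phase is 13.8 kcal/mol above the complex of the two partners, with N5-C9 at 1.89 Å (bond order 0.66), N3-C6 at 1.74 Å (0.75).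

That leaves the height of the climb. The path's own summit gives a barrier of 21.2 kcal/mol in electronic energy above the complex of the two partners at B3LYP-D3(BJ)/def2-SVP in the gas phase. Does a second method on the same geometries give the same figure? Recomputed there, the step has a barrier of 25.0 kcal/mol in electronic energy above the complex of the two partners at ωB97M-V/def2-TZVP//B3LYP-D3(BJ)/def2-SVP in the gas phase.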